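`C(C(c1[c:3]c(c(cc1)C)N(C(c1cnccc1)=O)C[CH:8]=[CH2:6])=O)CCC1CCCCC1`

How far apart do C3 and C8 stand at the transition state of the step `C(C(c1[c:3]c(c(cc1)C)N(C(c1cnccc1)=O)C[CH:8]=[CH2:6])=O)CCC1CCCCC1>>c1c(C)c2[c:3]([C@@H:8](CN2C(=O)c2cnccc2)[CH2:6])c(c1)C(=O)CCCC1CCCCC1`, and how high is its barrier?

The step is an attack of an aryl radical on an allyl group that closes a five-membered ring.

The drawn structures give the bond changes. In the reactant, C3 is the aromatic carbon that carries the unpaired electron, C8 is the inner carbon of the alkene, and C6 is its terminal methylene carbon. One new bond appears, C8-C3, and none breaks. C6-C8 becomes a single bond, and in the product C6 is a methylene carbon carrying the unpaired electron. The new ring holds C3, C8, the methylene carbon on nitrogen, the nitrogen and the aromatic carbon bearing that nitrogen. The neighbours of C3 on the benzene ring are this nitrogen-bearing carbon and the carbon bearing the ketone chain, which ends in a cyclohexyl ring. The nitrogen also carries a carbonyl group with a pyridine ring.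

How long is the forming bond at the saddle point, and how long is the alkene bond there? The reference comes from the reactant, with a C6-C8 separation of 1.33 Å at the reactant end of the path. The transition state shows C8-C3 measuring 2.25 Å at the saddle, with a C6-C8 separation of 1.35 Å in the transition structure. The optimised product has a C8-C3 separation of 1.53 Å at the product end of the path, alongside C6-C8 measuring 1.48 Å at the path's end.

How high is the climb to this transition state? For the energies, the zero is the minimum at the start of the path, with gas-phase electronic energy. The neural network potential OrbMol v2 supplied both energies and geometries. The ring closure comes out with a barrier of 3.9 kcal/mol. The barrier rests on a single starting conformer.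

Where does the step finish? The calculation assigns it a -29.3 kcal/mol reaction energy between the two end minima. The potential imitates ωB97M-V/def2-TZVPD.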